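`C[C:4](C)=[CH:8][CH2:7][S@:6](C)=[N:2]C(=O)C(F)F`

Two methyl groups sit on C4, the alkene carbon at the end of the allyl chain, a methyl group and the allyl methylene C7 sit on S6, and a difluoroacetyl group sits on N2: `C[C:4](C)=[CH:8][CH2:7][S@:6](C)=[N:2]C(=O)C(F)F>>C[C:4](C)([CH:8]=[CH2:7])[N:2](C(=O)C(F)F)[S:6]C`.

As drawn, from left to right, this step is a [2,3] rearrangement of an allyl sulfilimine to an N-allyl sulfenamide.

One molecule stands on each side, and the two are isomers. The left-hand molecule is a neutral sulfilimine as drawn: S6 carries a double bond to N2 and a single bond to C7, and C7 is the methylene end of a three-carbon chain whose other two carbons, C8 and C4, are joined by a double bond. S6 is drawn as a stereocentre with a defined configuration, and the right-hand molecule is drawn with no stereocentre. That right-hand molecule is a sulfenamide, in which N2 carries C4 as well as the acyl group and S6. The new bond on the product side is C4-N2, which forms between the nitrogen and the alkene carbon bearing the two methyl groups. The bond that is gone is C7-S6, which breaks between the sulfur and the methylene carbon. In the chain, C4-C8 drops to a single bond and C8-C7 rises to a double bond. The sulfur-nitrogen link, double on the left, is drawn single on the right. On the product side C4 is a quaternary carbon, and C8 and C7 form a vinyl group on it, with C7 as its terminal methylene.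

Throughout this class one molecule becomes another; energies, geometries and harmonic frequencies alike come from B3LYP-D3(BJ)/def2-SVP, gas phase; a reaction energy here is the product side's energy less the reactant side's, taken between the reactant and the product, each at its lowest located minimum. This step's reaction energy: -15.0 kcal/mol in electronic energy, -14.3 kcal/mol with zero-point energy; the correction is +0.7 kcal/mol. Every vibration keeps some energy even at absolute zero, its zero-point energy, and the correction is the change of that energy; the number of molecules stays the same, so no free motion is traded for vibration: the correction comes from vibrations that have grown stiffer or softer. Class aside, over 17,607 computed steps in which one molecule becomes another, none larger than 26 non-hydrogen atoms, the corrections centre on a median of 0.0 kcal/mol, with four in five between -0.9 kcal/mol and +1.9 kcal/mol; for a step whose class is not counted, that gives the rule by the count of molecules: the electronic reaction energy as it stands, margin 1.9 kcal/mol. In this one class 70 steps are counted: median correction +1.1 kcal/mol, four fifths of them between +0.6 kcal/mol and +1.3 kcal/mol; this step lies inside that range. The reaction energy with zero-point energy of a further step of this class is estimated as its electronic reaction energy plus 1.1 kcal/mol, the margin being 0.5 kcal/mol, and at least four in five of the counted corrections lie that near the median; both margins are on the correction between the two kinds of energy, neither on the level's own error. This step by the count of molecules: -15.0 kcal/mol unchanged, against -14.3 kcal/mol from the calculation, a gap of 0.7 kcal/mol, inside the count's margin of 1.9 kcal/mol. With the class's median instead, -15.0 kcal/mol plus 1.1 kcal/mol makes -13.9 kcal/mol, 0.4 kcal/mol away from the computed -14.3 kcal/mol, inside the class's margin of 0.5 kcal/mol; on this step the class's rule is the closer of the two.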